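Which bonds have to be made and broken, by atom label, in `O=c1o[cH:8][cH:9][cH:7][cH:2]1.C[C:1]#[C:6]C(F)(F)F>>C[C:1]1=[C:6](C(F)(F)F)[C@@H:2]2C(=O)O[C@H:8]1[CH:9]=[CH:7]2`?

The step drawn here, read from left to right, is a Diels-Alder reaction of a 2-pyrone with an alkyne.

Two bonds have to be made, C2-C6 and C8-C1, and none has to be broken. On the left stands the pyrone `O=c1[cH:2][cH:7][cH:9][cH:8]o1`, a six-membered ring of five carbons and one oxygen, with a carbonyl group beside the ring oxygen. C2 is the ring carbon bonded to the carbonyl carbon, and C8 is the ring carbon bonded to the ring oxygen; each carries one hydrogen. Its partner is the alkyne `C[C:1]#[C:6]C(F)(F)F`, with a methyl group on C1 and a trifluoromethyl group on C6. On the right stands the one molecule `C[C:1]1=[C:6](C(F)(F)F)[C@H:2]2[CH:7]=[CH:9][C@@H:8]1OC2=O`, a bridged bicycle with C2 and C8 as its bridgeheads. Three two-atom bridges join them: C6 and C1, C7 and C9, and the carbonyl carbon with the ring oxygen. C2-C7 drops to a single bond, C9-C8 drops to a single bond, and C7-C9 rises to a double bond. C6-C1, a triple bond on the left, is a double bond on the right. The new C2-C6 bond joins the carbon bearing the trifluoromethyl group to the carbon beside the carbonyl group, and the new C8-C1 bond joins the carbon bearing the methyl group to the carbon bonded to the ring oxygen.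

Reaction energies are differences between the separate, relaxed molecules of the two sides; the comparison is of electronic energies in the gas phase; the geometries come from B3LYP-D3(BJ)/def2-SVP and stay the same at both levels. The reaction energy of this step is -36.4 kcal/mol at M06-2X/def2-TZVP, -41.3 kcal/mol at ωB97M-V/def2-TZVP, a shift of -4.9 kcal/mol. For this class (389 counted steps), shifts run from -5.9 kcal/mol to -4.3 kcal/mol in eight cases of ten, with a median of -4.9 kcal/mol; this step is among those counted and lies inside that span. On a further step of the class, the class's rule gives its reaction energy at ωB97M-V/def2-TZVP as the one at M06-2X/def2-TZVP less 4.9 kcal/mol, with a margin of 1.0 kcal/mol, that span's farthest reach from its median; such a margin covers the move from one level to the other and says nothing of the error left at the second. On this step -36.4 kcal/mol less 4.9 kcal/mol gives -41.3 kcal/mol, which is the value computed at ωB97M-V/def2-TZVP to the tenth.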